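The groups on the reacting atoms can be read straight off the drawing: `CC[C:2]([CH:3]=[CH2:5])=[CH2:1].N#C[C:4](C#N)=[CH2:6]>>CC[C:2]1=[CH:3][CH2:5][C:4](C#N)(C#N)[CH2:6][CH2:1]1`. The ethyl group sits on C2, which also carries the methylene end C1 and is joined to C3, and C3 in turn carries the methylene end C5. On the other molecule both cyano groups sit on C4, and its neighbour C6 is a bare methylene end. Two bonds form, C5-C4 and C1-C6, and they close a six-membered ring. In the same step C3-C2 rises to a double bond, while C5-C3, C2-C1 and C4-C6 each drop to a single bond.

As drawn, from left to right, this step is a Diels-Alder reaction.

From the structures one would expect the ethyl group on C2 to raise the occupied frontier orbital of the diene. The forecaster reasoned that the two cyano groups on C4 would make the empty frontier orbital of the alkene low-lying, and that this pairing should give an accessible transition state. The forecaster reasoned that two pi bonds would become two sigma bonds and that this should make the step run downhill. It argued that lost conjugation in the cyano groups would offset a little of that.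

How high is the climb, then? To put numbers on it, what follows is electronic energy at ωB97M-V/def2-TZVP on geometries from B3LYP-D3(BJ)/def2-SVP in the gas phase, with each barrier counted from the separated molecules, wherever nothing else is named. The calculation gives a barrier of 12.0 kcal/mol at ωB97M-V/def2-TZVP//B3LYP-D3(BJ)/def2-SVP in the gas phase, in electronic energy, above the separated molecules. As to the height of that climb, the blind forecast of 14.0 kcal/mol for the barrier in electronic energy above the separated molecules at ωB97M-V/def2-TZVP//B3LYP-D3(BJ)/def2-SVP in the gas phase was 2.0 kcal/mol too high, which counts as a hit.

Now the kinds of energy, all for the same saddle point. Zero-point energy brings a barrier of 13.6 kcal/mol at ωB97M-V/def2-TZVP//B3LYP-D3(BJ)/def2-SVP in the gas phase, in electronic energy with zero-point energy, above the separated molecules. Enthalpy comes next, with a barrier of 13.1 kcal/mol at ωB97M-V/def2-TZVP//B3LYP-D3(BJ)/def2-SVP in the gas phase, in enthalpy, above the separated molecules. The free energy of activation is the free-energy gap between the saddle point and the separated molecules, the quantity that goes into the rate of the step. The harmonic treatment gives a barrier of 25.9 kcal/mol at ωB97M-V/def2-TZVP//B3LYP-D3(BJ)/def2-SVP in the gas phase, in free energy (harmonic, 1 atm), above the separated molecules. With the low modes treated after Grimme, the figure is a barrier of 26.7 kcal/mol at ωB97M-V/def2-TZVP//B3LYP-D3(BJ)/def2-SVP in the gas phase, in free energy (low modes after Grimme, 1 atm), above the separated molecules. Changing the standard state leaves the harmonic treatment with a barrier of 24.0 kcal/mol at ωB97M-V/def2-TZVP//B3LYP-D3(BJ)/def2-SVP in the gas phase, in free energy (harmonic, 1 M), above the separated molecules. The Grimme treatment then stands at a barrier of 24.8 kcal/mol at ωB97M-V/def2-TZVP//B3LYP-D3(BJ)/def2-SVP in the gas phase, in free energy (low modes after Grimme, 1 M), above the separated molecules.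

Next, the method. Side by side, with the saddle point and the minima on both sides kept as optimised at B3LYP-D3(BJ)/def2-SVP, the barrier in electronic energy above the separated molecules in the gas phase comes to 4.4 kcal/mol at B3LYP-D3(BJ)/def2-SVP, 9.2 kcal/mol at M06-2X/6-311+G(d,p), 2.5 kcal/mol at PBE0-D3(BJ)/def2-SVP, 9.4 kcal/mol at ωB97X-D/6-311+G(d,p) and 12.0 kcal/mol at ωB97M-V/def2-TZVP. Set against the method of the geometry, in electronic energy in the gas phase, the change from B3LYP-D3(BJ)/def2-SVP to M06-2X/6-311+G(d,p)//B3LYP-D3(BJ)/def2-SVP raises the barrier, counted from the separated molecules, by 4.8 kcal/mol. The third comparison is this one: in electronic energy in the gas phase, the change from B3LYP-D3(BJ)/def2-SVP to ωB97X-D/6-311+G(d,p)//B3LYP-D3(BJ)/def2-SVP raises the barrier, counted from the separated molecules, by 5.0 kcal/mol. In electronic energy in the gas phase, the change from B3LYP-D3(BJ)/def2-SVP to PBE0-D3(BJ)/def2-SVP//B3LYP-D3(BJ)/def2-SVP lowers the barrier, counted from the separated molecules, by 1.9 kcal/mol.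

Solvent comes last. For toluene, going from the gas phase to a conductor-like polarizable continuum model of toluene at B3LYP-D3(BJ)/def2-SVP, in electronic energy, lowers the barrier, counted from the separated molecules, by 1.2 kcal/mol. The second model of toluene agrees in form: going from the gas phase to the SMD (solvation model based on density) continuum model of toluene at B3LYP-D3(BJ)/def2-SVP, in electronic energy, lowers the barrier, counted from the separated molecules, by 1.2 kcal/mol. For acetonitrile, going from the gas phase to a conductor-like polarizable continuum model of acetonitrile at B3LYP-D3(BJ)/def2-SVP, in electronic energy, lowers the barrier, counted from the separated molecules, by 2.3 kcal/mol. With the other model of acetonitrile, going from the gas phase to the SMD (solvation model based on density) continuum model of acetonitrile at B3LYP-D3(BJ)/def2-SVP, in electronic energy, lowers the barrier, counted from the separated molecules, by 3.0 kcal/mol.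

Where does the step lead? The calculation reports a reaction energy of -49.1 kcal/mol at ωB97M-V/def2-TZVP//B3LYP-D3(BJ)/def2-SVP in the gas phase, in electronic energy, between the separate, relaxed molecules of the two sides. The blind forecast of -42.0 kcal/mol for the reaction energy in electronic energy between the separate, relaxed molecules of the two sides at ωB97M-V/def2-TZVP//B3LYP-D3(BJ)/def2-SVP in the gas phase was 7.1 kcal/mol too high. The path itself spans a reaction energy of -46.4 kcal/mol at ωB97M-V/def2-TZVP//B3LYP-D3(BJ)/def2-SVP in the gas phase, in electronic energy, between the minima at the two ends of the path. The method of the geometry has a reaction energy of -41.5 kcal/mol at B3LYP-D3(BJ)/def2-SVP in the gas phase, in electronic energy, between the minima at the two ends of the path.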